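Start with the drawing: `COC(=O)C[S:1][O:7][CH2:3][C:2]#[C:5]C(F)(F)F>>COC(=O)C[S@@:1](=[O:7])[C:5](C(F)(F)F)=[C:2]=[CH2:3]`. The step drawn here, read from left to right, is a [2,3]-sigmatropic rearrangement of a propargylic sulfenate to an allenyl sulfoxide.

On the left, S1 carries two groups: O7, and a methylene carbon that links it to a methyl ester. O7 joins the sulfur to the rest of the chain through its bond to C3, a methylene carbon. C3 is bonded to C2, and C2 is joined by a triple bond to C5. C5 is the other end of the alkyne and carries a trifluoromethyl group, while C2 carries nothing beyond its two carbon neighbours. The methyl ester, its methylene carbon and the trifluoromethyl group all lie outside the reacting atoms.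

Five atoms take part: S1, O7, C3, C2 and C5, a chain that runs from the sulfur out to the end of the alkyne. One bond forms and one breaks. C5-S1 forms, joining the two ends of that chain. C3-O7 breaks, and the oxygen stays on sulfur alone. At the saddle point the reacting atoms form a ring of five atoms. O7-S1 rises to a double bond, C2-C3 rises to a double bond, and C5-C2 goes from a triple to a double bond. No hydrogen moves.

What is new in the product is the allene and the sulfoxide: C5 now bears S1 and the trifluoromethyl group, C3 is a methylene end, and S1 bears a double-bonded O7 and is drawn with a defined configuration.

On geometries from B3LYP-D3(BJ)/def2-SVP throughout: electronic energies in the gas phase, with barriers from the reactant at its lowest located minimum. This step's barrier is 16.8 kcal/mol at B3LYP-D3(BJ)/def2-SVP and 15.4 kcal/mol at ωB97M-V/def2-TZVP: it moves by -1.4 kcal/mol. The 65 steps of its class computed alike show +1.4 kcal/mol in the median for that change, eight of ten between 0.0 kcal/mol and +2.8 kcal/mol: this step lies under the lower end of that span. The barrier at B3LYP-D3(BJ)/def2-SVP with the class's median added came within 1.4 kcal/mol of the barrier at ωB97M-V/def2-TZVP in eight of ten or more of these steps: allow for as much on a next step of the class. For this step the sum did not come within the allowance: 18.2 kcal/mol, 2.8 kcal/mol from its barrier at ωB97M-V/def2-TZVP; without the median added the miss is 1.4 kcal/mol; this step is itself among the 65 steps counted.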